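Notes to self on the fork. Both paths start from the same two molecules: `Fc1ccc([C:7]#[N+:6][O-:1])cc1`, which carries the chain C7, N6, O1 on a fluorophenyl ring, and `C/[CH:8]=[CH:3]/Cl`, where C8 bears the methyl group and C3 bears the chlorine. What differs is which end of the alkene meets which end of the chain.

On the path named chloro-bearing carbon at oxygen, C7-C8 forms and O1-C3 forms, giving `C[C@@H:8]1[C:7](c2ccc(F)cc2)=[N:6][O:1][C@H:3]1Cl`. The chlorine ends up on the ring carbon next to oxygen, the methyl group on the ring carbon next to C7.

On the path named chloro-bearing carbon at carbon, C7-C3 forms and O1-C8 forms, giving `C[C@H:8]1[O:1][N:6]=[C:7](c2ccc(F)cc2)[C@@H:3]1Cl`. Here the chlorine stands next to C7 and the methyl group next to oxygen.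

Each path has two new bonds, and the reacting atoms form a ring of five atoms at the transition state. Each product is a five-membered ring with one oxygen and one nitrogen. In the drawings the triple bond C7-N6 becomes a double bond, and the alkene double bond between C3 and C8 drops to a single bond. The trans arrangement of methyl and chlorine in the alkene is carried into both products as drawn.

Open questions for later reading. How high is each barrier from the common starting point? Where along the path does each transition state lie? How evenly do the bond changes proceed in each? How is the charge spread over the two alkene carbons at each saddle point? And which product lies where in energy?

A convention to begin with: by bond order is meant the Wiberg bond order in the IAO basis, by charge the IAO charge, at B3LYP-D3(BJ)/def2-SVP.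

Position on the path: the transition state is early in both paths. For the things the two share, the two paths are about the same in the mean share of their change in bond order that the two forming bonds have made, the charge on C7 and the charge on O1, all at the transition state. That leaves the alkene carbons and the evenness of the bond changes as the places to look.

Alkene carbons, one path at a time. The calculation finds -0.15 e on C8 at the transition state of the chloro-bearing carbon at oxygen path and -0.13 e on C3. The other saddle point has -0.18 e on C3 at the transition state of the chloro-bearing carbon at carbon path and -0.08 e on C8. Note for myself: in each pair the carbon named at the start is the one that bonds to C7, and the other is the one that bonds to O1.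

Evenness of the bond changes: the synchronicity at the transition state of the chloro-bearing carbon at carbon path, 0.90, is larger than that at the transition state of the chloro-bearing carbon at oxygen path, 0.78.

Now the energies, and the convention for them: what follows is electronic energy at ωB97M-V/def2-TZVP on geometries from B3LYP-D3(BJ)/def2-SVP in the gas phase wherever nothing else is named, with each barrier counted from the separated molecules.

Barriers from the common zero: from the chloro-bearing carbon at oxygen path to the chloro-bearing carbon at carbon path the barrier in electronic energy above the separated molecules at ωB97M-V/def2-TZVP//B3LYP-D3(BJ)/def2-SVP in the gas phase goes down by 1.1 kcal/mol, from 15.8 kcal/mol to 14.7 kcal/mol.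

Verdict of the calculation: the chloro-bearing carbon at carbon path is favoured over the chloro-bearing carbon at oxygen path, of the paths computed.

Product side next. Regarding the two ring products, the reaction energy in electronic energy between the separate, relaxed molecules of the two sides at ωB97M-V/def2-TZVP//B3LYP-D3(BJ)/def2-SVP in the gas phase on the chloro-bearing carbon at carbon path, -50.6 kcal/mol, is higher than that on the chloro-bearing carbon at oxygen path, -52.5 kcal/mol.

Finally the barriers at the level of the geometries themselves, to set beside the pair above: the barrier in electronic energy above the separated molecules at B3LYP-D3(BJ)/def2-SVP in the gas phase on the chloro-bearing carbon at oxygen path, 10.9 kcal/mol, is higher than that on the chloro-bearing carbon at carbon path, 9.5 kcal/mol.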